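We begin at the board with what changes in this step: `CC(=O)OC1=C(F)[C@H]([C:1](C)=[O:8])[C@@H]2CO[C@H]1O2.[FeH2:5]<-1<-2(<-[C-]#[O+])<-[P:7](c3ccccc3)(c3ccccc3)CC[NH:6]2CC[P]1(c1ccccc1)c1ccccc1>>CC(=O)OC1=C(F)[C@H]([C@@H:1](C)[O-:8])[C@@H]2CO[C@H]1O2.[FeH+:5]<-1<-2(<-[C-]#[O+])<-[NH:6](CC[P]1(c1ccccc1)c1ccccc1)CC[P:7]2(c1ccccc1)c1ccccc1`. As drawn, C1-H5a forms while Fe5-H5a breaks. The drawing shows a hydride transfer from iron to a carbonyl carbon, which gives an ion pair. In the starting complex Fe5 carries carbon monoxide and an amine pincer with two diphenylphosphino arms, and Fe5 also holds a second hydride, H5b, while N6 carries H6. In the drawing an arrow marks a bond for which the ligand gives both electrons. Both geometries and energies are those of a neural network potential, OrbMol v2. The two drawn molecules make up one complex at the start. This is one step of the cycle, from a complex taken as already formed. On the organic partner, C1 is a methyl ketone carbon with O8 as its oxygen, attached to a ring that also carries fluorine and an acetate.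

The forecaster had the drawing, the kind of step, the method and a note on the starting form, but no number. The forecaster judged Fe5-H5a weak and strongly hydridic, with a strong donor opposite H5a and electron-rich phosphorus arms adding to the push, while the carbon monoxide tempered it by back-bonding. It reasoned that the fluoroalkene, acetate and acetal oxygens activated C1, but it saw a hindered methyl ketone on a branched ring carbon and expected no exceptional electrophilicity. It expected H6 on N6 to form a hydrogen bond to O8 as charge built there, guiding the outer-sphere approach without any proton transfer. It reasoned that separating charge in the gas phase was costly, but that the cationic iron centre, that hydrogen bond and the new carbon-hydrogen bond paid back much of the cost in a tight contact pair. It therefore expected a mildly uphill step with a modest barrier. It judged the saddle point somewhat late, with the hydride still shared between Fe5 and C1.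

We now turn to the calculation. The complex was treated as a singlet throughout. OrbMol v2 aims to copy ωB97M-V/def2-TZVPD; a small network taught at that level on like steps corrected its electronic energies. The electronic energies include no zero-point energy, and a hydrogen moves in this step. Barriers count from the starting minimum, in gas-phase electronic energy. We find a climb of 12.2 kcal/mol to the saddle point. The barrier is counted from one arrangement and conformer of the partners, and a lower one may exist. On the barrier the forecaster gave 11.0 kcal/mol, which is 1.2 kcal/mol too low. The end lies 10.5 kcal/mol above the start, and the forecast of 4.0 kcal/mol for the end minus the start lay 6.5 kcal/mol too low.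

We chalk in the hydride on its way across. At the transition state C1-H5a reads 1.57 Å, and the guess of 1.55 Å for C1-H5a in the transition state ended up 0.02 Å too short. Fe5-H5a is 1.67 Å at the transition state, and the guess for Fe5-H5a at the saddle point, 1.72 Å, turned out 0.05 Å too long. Next we look at the amine and the carbonyl. O8···H6 is 1.89 Å at the saddle, and N6-H6 is 1.03 Å at the saddle. O8-C1 is 1.26 Å at the saddle, and at the transition state Fe5-H5b stands at 1.52 Å. We finish the saddle point with the pincer on the metal. Fe5-N6 is 2.06 Å at the saddle, and Fe5-P7 stands at 2.21 Å at the saddle. No bond lengths are given for the start and the end, as too few were checked.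

We move on to the point after the step, where O8 is an alkoxide oxygen on C1. At the end H5a still bridges to Fe5, though no bond is drawn. H6 stays on N6, and at the end it holds O8 in an ion pair, and its own move was not followed. One last note for the board: one barrier of the step, forward or back, is near the error of the method.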